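Let us put on the board what the forecaster could see, and what it could not. It had the two drawn structures, the list of bonds that change, and the method and medium of the calculation. It had no energy, no length and no bond order. The reactant is `C=[C:6](C/[N:8]=[CH:5]\N)[NH:1]C`, an open chain. C6 carries a terminal methylene group, the methylamino nitrogen N1, and a methylene carbon that leads on to N8. N8 is doubly bonded to C5, and C5 bears an amino group. The product is `C=[C:6]1C[N:8]1[CH:5](N)[NH:1]C`. In it C6, the methylene carbon and N8 make a ring of three atoms, and C5 now hangs on the ring nitrogen with two amino substituents. Reading one drawing against the other, N1-C5 forms, C6-N8 forms and N1-C6 breaks, while C5-N8 drops to a single bond. The methylamino group leaves C6 and arrives at C5, and the small ring closes in the same step.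

Now the forecaster's argument. The forecaster reasoned that closing a small ring with an exocyclic double bond would be costly. It reasoned that the conjugation between N1 and the alkene would have to be given up. The forecaster pictured a twisted geometry, in which N8 would approach C6 while N1 would swing over to C5. It judged that the orbital alignment would be poor for a smooth passage, and from all this it expected a large barrier. The forecaster assumed that the step would cost energy overall, and it inferred that the transition state should look like the product. The new C6-N8 bond should then already be fairly short. The N1-C6 bond should be stretched beyond a normal single bond, yet it was expected to be still partly intact.

We turn to the calculation and begin with the geometry of the saddle point, where the reacting atoms N1, C5, N8 and C6 form a ring of four atoms. For the ring-closing contact the optimised structure has a C6-N8 distance of 1.74 Å at the transition state, against a C6-N8 distance of 1.37 Å at the product end of the path. The blind forecast of 1.95 Å for C6-N8 at the transition state is 0.21 Å longer than the calculated value. The bond that lets the methylamino group go starts from an N1-C6 distance of 1.39 Å at the reactant end of the path, and at the saddle point we find an N1-C6 distance of 1.76 Å at the transition state. On this second length, the forecast of 2.05 Å for N1-C6 is 0.29 Å longer than the calculated value. The third contact, the one that receives N1, shows an N1-C5 distance of 1.55 Å, and afterwards an N1-C5 distance of 1.46 Å at the product end of the path.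

How far has each bond come? A word on the scale before we read anything: the bond orders are of Wiberg's kind, in the IAO basis and the charges are IAO charges, at B3LYP-D3(BJ)/def2-SVP. On that scale N1-C5 has made 84% of its change in bond order at the transition state, and C6-N8 has made 56% of its change in bond order. For the departing bond, N1-C6 has made 50% of its change in bond order. Over the set, the three forming and breaking bonds have made 63% of their change in bond order on average. As to where the saddle point lies, the blind forecast that the transition state would be late holds: this is a late transition state.

How high is it, then? The convention comes before the value: unless something else is named, an energy here is an electronic energy at ωB97M-V/def2-TZVP on geometries from B3LYP-D3(BJ)/def2-SVP in the gas phase, and a barrier is counted from the minimum at the reactant end of the path. Between the two minima the calculation gives a 36.8 kcal/mol reaction energy in electronic energy between the minima at the two ends of the path at ωB97M-V/def2-TZVP//B3LYP-D3(BJ)/def2-SVP in the gas phase. For the climb itself we obtain a barrier in electronic energy above the minimum at the reactant end of the path at ωB97M-V/def2-TZVP//B3LYP-D3(BJ)/def2-SVP in the gas phase that comes to 85.0 kcal/mol. The blind forecast of 45.0 kcal/mol for the barrier in electronic energy above the minimum at the reactant end of the path at ωB97M-V/def2-TZVP//B3LYP-D3(BJ)/def2-SVP in the gas phase lies 40.0 kcal/mol under the calculated value.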